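The question asks which bonds change in the step `O=[S:10]1(=O)[CH2:5][CH:4]=[CH:8][CH:2]=[C:1](c2ccccn2)[CH2:3]1>>O=[S:10]=O.c1ccc([C:1](/[CH:2]=[CH:8]\[CH:4]=[CH2:5])=[CH2:3])nc1` and where its computed barrier stands. The step drawn here, read from left to right, is a cheletropic loss of sulfur dioxide from a 2,7-dihydrothiepine 1,1-dioxide to a hexa-1,3,5-triene whose middle double bond is cis along the chain. C5-S10 and C3-S10 break. The drawing holds no bond that forms. The reactant is a seven-membered ring of S10, C5, C4, C8, C2, C1 and C3. S10 carries two doubly bonded oxygens and is joined to the two methylene carbons, C5 and C3. The ring has two carbon-carbon double bonds, C4-C8 and C2-C1, linked through the single bond C8-C2. C5 stands next to C4, which carries one hydrogen, and C3 stands next to C1, which carries no hydrogen and bears a pyridine ring, attached through the carbon beside the pyridine nitrogen. C2 and C8 each carry one hydrogen. On the product side, S10 and its two oxygens make up sulfur dioxide. C4-C8 drops to a single bond, and C2-C1 drops to a single bond. C5-C4 rises to a double bond, C8-C2 rises to a double bond, and C1-C3 rises to a double bond. The other product is an open chain of six carbons in the sequence C3, C1, C2, C8, C4, C5, with methylene ends at C3 and C5 and the pyridine ring on the inner carbon C1. A barrier is counted from the reactant at its lowest located minimum; the level is B3LYP-D3(BJ)/def2-SVP throughout, and the kind of energy is electronic; nothing was optimised in a solvent model: the gas-phase geometries are kept, and the energy in such a model is computed on them as they are. This step's barrier stands at 20.0 kcal/mol in the gas phase and at 20.6 kcal/mol in a conductor-like polarizable continuum model of toluene, and the shift is +0.6 kcal/mol. Across the 137 steps counted in this class, this change of medium moves the barrier by +0.6 kcal/mol in the median; +0.1 kcal/mol to +0.8 kcal/mol covers eight of ten steps; this step, itself counted, lies within that span. Turning to a further step of this class, the estimate of the barrier in the conductor-like model of toluene is the value in the gas phase plus 0.6 kcal/mol, in most cases within 0.5 kcal/mol, the farthest that the span runs from its median; that margin is on the change of medium alone; at 0.5 kcal/mol the margin is over half of the median's 0.6 kcal/mol: the rule says which way the barrier shifts rather than how far. Put to this step, the rule gives 20.0 kcal/mol plus 0.6 kcal/mol, or 20.6 kcal/mol: to the tenth the barrier computed in the conductor-like model of toluene; without the 0.6 kcal/mol of the rule the gap is 0.6 kcal/mol.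

How often such an estimate holds was counted on some computed cases of the class; for further cases it may hold less often.

B3LYP-D3(BJ)/def2-SVP puts this step's gas-phase barrier too low: on the same geometries ωB97M-V/def2-TZVP gives 36.9 kcal/mol.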